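`F[C:4]([CH:2]=[C:9]=[O:10])=[O:6].[CH:5]#[CH:8]`

A fluorine and the carbonyl oxygen O6 sit on C4; beside C4 stands C2, which carries one hydrogen and is bonded to the ketene carbon C9 with its oxygen O10; the partner carries one hydrogen on each of C5 and C8: `F[C:4]([CH:2]=[C:9]=[O:10])=[O:6].[CH:5]#[CH:8]>>F[c:4]1[cH:2][c:9](=[O:10])[cH:8][cH:5][o:6]1`.

As drawn, from left to right, this step is a [4+2] cycloaddition of an alpha-oxoketene with an alkyne to a 4H-pyran-4-one.

Which molecule brings which atoms? The alpha-oxoketene `[O:10]=[C:9]=[CH:2][C:4](=[O:6])F` brings the chain O6, C4, C2, C9, and the alkyne `[CH:5]#[CH:8]` brings C5 and C8.

Which bonds are new? Two bonds form, O6-C5 and C9-C8. They close the six-membered ring of `[O:10]=[c:9]1[cH:8][cH:5][o:6][c:4](F)[cH:2]1`: O6, C4, C2, C9, C8 and C5.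

What becomes of the bonds already drawn? C5-C8 drops from a triple to a double bond. O6-C4 drops to a single bond, C2-C9 drops to a single bond, and C4-C2 rises to a double bond.

A barrier is counted from the separated molecules; the barriers told here are electronic energies, all at B3LYP-D3(BJ)/def2-SVP; the geometries are those optimised in the gas phase, and a solvent model enters by single-point energies on them.

For this step the calculation gives a barrier of 16.2 kcal/mol in the gas phase and of 19.0 kcal/mol in a conductor-like polarizable continuum model of acetonitrile; the shift with the change of medium is +2.8 kcal/mol.

Across the 277 steps counted in this class, the median shift of the barrier is +2.6 kcal/mol; eight of ten lie between +1.4 kcal/mol and +3.3 kcal/mol; this step is one of the counted; it lies within that span.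

When a further step of the class is taken up, the class's rule gives that step's barrier in the conductor-like model of acetonitrile as the one in the gas phase plus 2.6 kcal/mol, in most cases within 1.2 kcal/mol, the farthest that the span runs from its median; the margin speaks of the shift alone and leaves open whether the continuum model is right.

For the step at hand, 16.2 kcal/mol plus 2.6 kcal/mol gives 18.8 kcal/mol; the calculation in the conductor-like model of acetonitrile gives 19.0 kcal/mol, and that leaves 0.2 kcal/mol, inside the margin; had nothing been added, 2.8 kcal/mol would lie between the two.

How often such an estimate holds was counted on some computed cases of the class; for further cases it may hold less often.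

This step's gas-phase barrier is better taken from ωB97M-V/def2-TZVP, which on the same geometries gives 24.1 kcal/mol.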